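Bonds to make and break in `C[C:7]#[N+:4][CH2-:6].CO/[CH:3]=[CH:8]/[N+](=O)[O-]>>CO[C@H:3]1[C:7](C)=[N:4][CH2:6][C@@H:8]1[N+](=O)[O-]`: C7-C3 and C6-C8 form, and of the old bonds C3-C8 drops to a single bond. As drawn, from left to right, this step is a 1,3-dipolar cycloaddition of a nitrile ylide to an alkene. Left side, the nitrile ylide `[CH2-:6][N+:4]#[C:7]C`: a methyl group on C7, a triple bond from C7 to N4, and a methylene end, C6, on N4. Formal charges as drawn: plus on N4, minus on C6. Its partner is `CO/[CH:3]=[CH:8]/[N+](=O)[O-]`, an alkene with a methoxy group on C3 and a nitro group on C8, one hydrogen on each of these carbons, the two groups trans across the double bond. Right side, one molecule, `CO[C@H:3]1[C:7](C)=[N:4][CH2:6][C@@H:8]1[N+](=O)[O-]`: a five-membered ring of C3, C7, N4, C6 and C8. No atom leaves, so every atom of both reactants stands in this product. In the ring, C7 carries the methyl group and a double bond to N4, and C6 is a methylene between N4 and C8. C3 carries the methoxy group and a hydrogen, C8 the nitro group and a hydrogen, and both are drawn as stereocentres. N4 and C6 are neutral as drawn in the ring. All energies are electronic energies in the gas phase; reaction energies are differences between the separate, relaxed molecules of the two sides; one set of geometries, optimised at B3LYP-D3(BJ)/def2-SVP, serves both levels. The reaction energy of this step is -66.8 kcal/mol at B3LYP-D3(BJ)/def2-SVP, -74.7 kcal/mol at ωB97M-V/def2-TZVP; the shift is -7.9 kcal/mol. For this class (262 counted steps), the same change of level shifts the reaction energy by -6.6 kcal/mol in the median, by -7.9 kcal/mol to -5.8 kcal/mol in eight of ten; this step, one of those counted, lies at the lower end of that span. With a further step of this class in hand, the estimate of the reaction energy at ωB97M-V/def2-TZVP is the value at B3LYP-D3(BJ)/def2-SVP less 6.6 kcal/mol, allowing 1.3 kcal/mol (how far that span reaches from its median); the margin tells how well the one level can stand in for the other in this class, not how accurate either is. For this step the rule yields -66.8 kcal/mol less 6.6 kcal/mol, that is -73.4 kcal/mol; the value computed at ωB97M-V/def2-TZVP is -74.7 kcal/mol; the difference, 1.3 kcal/mol, is inside the margin.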